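Bonds to make and break in `N#CC[N:5]=[N+:2]=[N-:9].CCC[CH:8]=[CH2:1]>>CCC[C@@H:8]1[N:9]=[N:2][N:5](CC#N)[CH2:1]1`: N5-C1 forms, N9-C8 forms, N5-N2 drops to a single bond, C1-C8 drops to a single bond.

As drawn, from left to right, this step is a 1,3-dipolar cycloaddition of an azide to an alkene.

Left-hand molecule: an azide on a cyanomethyl group. It is a chain of three nitrogens, N5, N2, N9, and N5 carries the methylene that bears the cyano group. N2 is the central nitrogen, with a formal plus charge. N9 is the terminal one, with a formal minus charge and nothing else attached. As drawn, N5 and N2 share a double bond, and so do N2 and N9. The azide as a whole is neutral.

Right-hand molecule: a terminal alkene of five carbons. C1 is its methylene end, with two hydrogens. C8 is the inner alkene carbon, with one hydrogen and a propyl chain.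

Note the pairing: the substituted nitrogen N5 bonds to the methylene end C1, and the bare terminal nitrogen N9 bonds to C8, the carbon with the propyl chain. Nothing breaks outright, and every atom of both molecules ends up in the one product. N2-N9 is drawn double on both sides of the arrow.

New in the product: a five-membered ring of three nitrogens and two carbons. N5 now has three single bonds, to the cyanomethyl carbon, to N2 and to C1, and the formal charges are gone. C8 is now a stereocentre bearing the propyl chain and a hydrogen, with one configuration drawn.

Both barriers count from the separated molecules, at B3LYP-D3(BJ)/def2-SVP, with geometries and harmonic frequencies of that level, as ideal gases at 298.15 K and 1 atm each; in this class two molecules meet at the saddle point. From electronic to Gibbs free energy a barrier adds three changes: zero-point energy, thermal enthalpy, and entropy times minus the temperature. In electronic energy 11.7 kcal/mol, in free energy 25.5 kcal/mol: this reaction's correction comes to +13.8 kcal/mol. By itself the entropy term is +13.2 kcal/mol: two molecules that moved freely are one unit at the saddle point, and that motion is now vibration. In the 470 reactions counted for this class the median correction is +13.9 kcal/mol, four in five from +12.9 kcal/mol to +15.1 kcal/mol; here it lies inside that range. Among these reactions a correction of +13.9 kcal/mol brought the electronic barrier to the one in free energy, within a margin of 1.2 kcal/mol, in at least four cases in five. Here: 11.7 kcal/mol plus 13.9 kcal/mol makes 25.6 kcal/mol, against 25.5 kcal/mol computed: 0.1 kcal/mol apart, inside the margin.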